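The bonds to break in `O=[c:8]1[o:5][c:1](-c2ccc(-c3ccco3)cc2)[n:3][s:7]1>>O=[C:8]=[O:5].c1coc(-c2ccc([C:1]#[N+:3][S-:7])cc2)c1` are C1-O5 and S7-C8, and no bond is made between atoms that start out unbonded.

The step drawn here, read from left to right, is a loss of carbon dioxide from a 1,3,4-oxathiazol-2-one to a nitrile sulfide.

Now what each molecule is, for when I come back to this. The reactant `O=[c:8]1[o:5][c:1](-c2ccc(-c3ccco3)cc2)[n:3][s:7]1` is built on a five-membered ring with one oxygen, one nitrogen, one sulfur and two carbons in it. Going round that ring: C8, O5, C1, N3, S7, and back to C8. C8 is the carbonyl carbon: it carries an exocyclic oxygen and is bonded to O5 on one side and S7 on the other. C1 is bonded to O5 and N3 and carries the aryl group. That group is a phenylene ring joined to C1 at one end and, at the para position, to a furan ring, which is attached through the carbon next to the furan oxygen. N3 and S7 carry nothing beyond their ring neighbours. The reactant has no formal charges.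

One molecule goes in and two come out. Cutting the ring at those two bonds leaves two fragments. One fragment is C8 with O5 and the exocyclic oxygen: that is carbon dioxide, `O=[C:8]=[O:5]`. The two oxygens of that product are O5 and the unlabelled carbonyl oxygen of the reactant, and C8-O5 rises to a double bond. The other fragment keeps C1, N3 and S7 as a chain, with the nitrogen-sulfur bond still in place and the aryl group still on C1: that is the nitrile sulfide `[S-:7][N+:3]#[C:1]c1ccc(-c2ccco2)cc1`. In the reactant ring C1-N3 is drawn as a double bond; in this product it is drawn as a triple bond, with a formal plus charge on N3 and a formal minus charge on S7.

So C1 ends bonded to N3 and the aryl group, and C8 ends bonded to its two oxygens. The reacting atoms are all the ring atoms; the aryl group stands on C1, and the exocyclic oxygen stands on C8.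

At B3LYP-D3(BJ)/def2-SVP in the gas phase: electronic energies, counted from the minimum at the reactant end of the path; a bond's progress is the share made of its change in Wiberg bond order between the path's two ends. The step has a barrier of 33.5 kcal/mol and a reaction energy of +8.4 kcal/mol. The saddle point has C1-O5 at 2.05 Å (bond order 0.27) and S7-C8 at 2.19 Å (bond order 0.52).

62%: so far, on the mean, the two breaking bonds have come at the saddle point; over 44 steps of the class, computed alike, the median is 62%, and the middle eight tenths run from 61% to 63%: this step lies at that median. Up to a reaction energy of +8.6 kcal/mol, their median, these steps make up the less uphill half, with saddle points at a median of 62%; the other half at 62%: within a point of each other: in this class the two halves do not part; this step is of the less uphill half. Its class beside two others computed alike, in the order of their median reaction energies; each gives that median and the median of how far the bonds have come at the saddle points: 78 steps of the kind a Diels-Alder reaction with an alkyne as the dienophile: -54.9 kcal/mol, 29%; 94 steps of the kind a six-electron ring closure of a dienylketene to a cyclohexa-2,4-dienone: -28.2 kcal/mol, 28%; this step's own class, 44 steps: +8.6 kcal/mol, 62%. In 100 of every 100 steps of this step's class the bond that stands in C1-O5's place is further along at the saddle point than the one in S7-C8's, in 0 the other way round; in 0 the two are level or no call can be made; in this step C1-O5 is the further along. A next step of this step's class has one point to allow for around the class's median: eight of ten or more of its steps keep within that. With the geometries unchanged, a better level, ωB97M-V/def2-TZVP, gives this step a barrier of 41.3 kcal/mol. ωB97M-V/def2-TZVP also gives this step a reaction energy of +17.3 kcal/mol, though it may overshoot there. At ωB97M-V/def2-TZVP the median reaction energy for this step's class would be about +18 kcal/mol in place of +8.6 kcal/mol.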